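`COc1ccc(-[n:5]2[n:7][cH:2][n:9][n:4]2)cc1>>COc1ccc([N-:5][N+:7]#[CH:2])cc1.[N:9]#[N:4]`

`CC(C)(C)[n:5]1[n:7][cH:2][n:9][n:4]1>>CC(C)(C)[N-:5][N+:7]#[CH:2].[N:9]#[N:4]`

The two reactions shown share their class: either one, taken from left to right as drawn, is a loss of dinitrogen from a 2-substituted tetrazole to a nitrile imine.

The 4-methoxyphenyl member and the tert-butyl member share one core: a five-membered ring of four nitrogens and one carbon, running N5, N7, C2, N9, N4 and closing back on N5. That ring, with its group on N5, is the whole left-hand side of each reaction. On the right-hand side of each stand two molecules. One is dinitrogen, made of N9 and N4. The other is an open chain of N5, N7 and C2, with a negative formal charge on N5 and a positive one on N7. Two ring bonds are gone on that side: C2-N9 and N5-N4. Two bonds that remain are drawn as triple bonds on the right-hand side: C2-N7, at the end of the chain, and N4-N9, in the dinitrogen. The one group changed from member to member is the group on N5: a benzene ring carrying a methoxy group in the 4-methoxyphenyl member, a tert-butyl group in the tert-butyl member. N5 is itself an atom whose bonds change. The group therefore stands directly on such an atom, in the ring on the left-hand side and at the negatively charged end of the chain on the right-hand side. The methoxy group stands further off, at the para position of the benzene ring.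

What is compared throughout is the electronic reaction energy in the gas phase; structures are not part of the comparison: reactants and products are those optimised at B3LYP-D3(BJ)/def2-SVP for both levels; either member's reaction energy is a difference between the separate, relaxed molecules of the two sides: right-hand side less left-hand side; lower means more negative or less positive, and a lower member is named only where the two differ by more than 1.0 kcal/mol.

Taken at M06-2X/def2-TZVP, the reaction energy is 19.7 kcal/mol in the 4-methoxyphenyl member's case and 23.7 kcal/mol in the tert-butyl member's; the difference comes to 4.0 kcal/mol, and the lower value belongs to the 4-methoxyphenyl member.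

At ωB97M-V/def2-TZVP, 22.9 kcal/mol is computed as the reaction energy of the 4-methoxyphenyl member, 26.4 kcal/mol as that of the tert-butyl member; the difference comes to 3.5 kcal/mol, and the lower value belongs to the 4-methoxyphenyl member.

The difference, the tert-butyl member's reaction energy less the 4-methoxyphenyl member's, is itself a reaction energy: that of a formal exchange, the tert-butyl member's reaction run forwards and the 4-methoxyphenyl member's run backwards.

The step from M06-2X/def2-TZVP to ωB97M-V/def2-TZVP changes the reaction energy of the 4-methoxyphenyl member by +3.2 kcal/mol and that of the tert-butyl member by +2.7 kcal/mol; that takes the difference from +4.0 kcal/mol to +3.5 kcal/mol: a change of 0.5 kcal/mol.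

In this class, where 46 pairs of 46 reactions are counted, the median sizes are 3.4 kcal/mol for the shift of a reaction energy and 0.2 kcal/mol for the change of a difference; in eight pairs out of ten the change stays at 0.8 kcal/mol or less; 28 pairs can be ranked at M06-2X/def2-TZVP, and at ωB97M-V/def2-TZVP the ranking is unchanged in 24, reversed in none and lost, as too close, in 4; that count includes this pair.

On a further pair from this class, carry the difference at M06-2X/def2-TZVP over unchanged; eight times out of ten the difference at ωB97M-V/def2-TZVP lies within 0.8 kcal/mol of that; in 24 of the 28 ranked pairs the lower member stays the same; one reaction energy alone shifts by 3.4 kcal/mol in the median, at least double the 0.2 kcal/mol of a difference; the accuracy of either level is not what these counts test.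

In this pair the difference changes by 0.5 kcal/mol, within the rule's 0.8 kcal/mol; and the 4-methoxyphenyl member keeps the lower reaction energy from M06-2X/def2-TZVP to ωB97M-V/def2-TZVP.

How often such an estimate holds was counted on some computed cases of the class; for further cases it may hold less often.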